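Let us put the step on the board: `Nc1ccc(Cn2cnc3ncnc-3[c:7]2[O-:6])cc1.C[CH2:9][Br:4]>>C[CH2:9][O:6][c:7]1c2ncnc-2ncn1Cc1ccc(N)cc1.[Br-:4]`. On the left, O6 sits on the ring carbon C7 and carries the formal negative charge. The neighbours of C7 are a ring-fusion carbon and a ring nitrogen, and that nitrogen bears a benzyl group with an amino group at its para position. In the bromoethane, C9 carries Br4 and a methyl group. On the right, O6 is bonded to C9 and bromide stands alone. Between the two sides, O6-C9 forms and C9-Br4 breaks.

The drawing shows a displacement of halide from an alkyl halide by an aryloxide.

How high is the saddle point of this step? What happens to that height when we change the kind of energy? And what happens when we change the zero of the count?

For the heights on our board, barriers are measured from the separated molecules and given as gas-phase electronic energy, unless said otherwise. The source of geometries and energies is the neural network potential OrbMol v2. Our first number for the step is a barrier that comes to 7.0 kcal/mol in electronic energy above the separated molecules. Only one starting conformer was followed.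

Now we go from the bare electronic energy to free energy. The low modes are treated after Grimme: each vibration's entropy lies between that of a harmonic oscillator and that of a free rotor, closer to the rotor the softer the vibration, while zero-point energy and enthalpy stay harmonic. With that treatment, the step shows a barrier that comes to 20.7 kcal/mol in free energy (298 K, 1 atm, low modes after Grimme) above the separated molecules. Put as a shift, the barrier, counted from the separated molecules, rises by 13.7 kcal/mol when free energy takes the place of electronic energy. Most of that rise is the price of joining two freely moving molecules into one.

Where do we count from? The molecules apart give one zero, and the minimum that the two partners form with each other gives another. Counted from the complex of the two partners the barrier in electronic energy is 14.1 kcal/mol higher than counted from the separated molecules. The step here shows a barrier that comes to 21.1 kcal/mol in electronic energy above the complex of the two partners. Beside it we write a barrier that comes to 21.5 kcal/mol in free energy above the complex of the two partners. The potential was trained to reproduce ωB97M-V/def2-TZVPD.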